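Student: From the drawn structures alone, which bonds change in this step, what stands on each reacting atom, and how high is the barrier?

Tutor: Start with the groups on the reacting atoms in the reaction as drawn: `C[C:3]#[N+:7][C-:2](c1ccc(C#N)cc1)[CH:4]=[CH2:8]>>C[C:3]1=[N:7][C:2](c2ccc(C#N)cc2)=[CH:4][CH2:8]1`.

As drawn, from left to right, this step is a 1,5-electrocyclisation of a C-vinyl nitrile ylide.

The reactant is an open chain that runs C3, N7, C2, C4, C8. At one end stands C3, which carries a methyl group and is joined to N7 by a triple bond. N7 bears the formal positive charge, and its other neighbour, C2, bears the formal negative charge. C2 carries a phenyl ring, a six-membered ring of carbons with a cyano group para to C2, and it is also bonded to C4. C4 holds one hydrogen and a double bond to C8. C8 holds two hydrogens and is the methylene end of the chain. The methyl group, the phenyl ring and the cyano group carry no labels of their own.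

Now take the changes one bond at a time. C3 and C8, the two ends of the chain, share no bond in the reactant, and the new bond C3-C8 forms. C3-N7, a triple bond in the reactant, is a double bond in the product. C4-C8 drops to a single bond. C2-C4 rises to a double bond. No bond breaks as drawn, and no hydrogen moves: C4 keeps its one and C8 keeps its two. Both formal charges are gone from the drawing.

The product is a neutral five-membered ring of C3, N7, C2, C4 and C8, with the methyl group on C3, the cyanophenyl ring on C2, and C8 as a ring methylene joined to both C3 and C4.

Both barriers count from the reactant at its lowest located minimum, at B3LYP-D3(BJ)/def2-SVP, with geometries and harmonic frequencies of that level, as an ideal gas at 298.15 K and 1 atm; in this class one molecule passes through the saddle point. Added here are the changes in zero-point energy and thermal enthalpy and the entropy term, which is minus the temperature times the change in entropy. A correction of +0.6 kcal/mol leads from 11.6 kcal/mol in electronic energy to 12.2 kcal/mol in free energy. The entropy term alone comes to +1.8 kcal/mol: a single molecule keeps its translation and nearly all its rotation on the way to the saddle point. 66 reactions of the class are counted: their median correction is +0.7 kcal/mol, and four of five run from -0.2 kcal/mol to +1.0 kcal/mol; here it lies inside that range. A margin of 0.9 kcal/mol around the electronic barrier plus 0.7 kcal/mol took in at least four in five of these reactions: keep it for a further reaction. For this reaction the sum is 12.3 kcal/mol, the computed barrier 12.2 kcal/mol: a gap of 0.1 kcal/mol, inside the margin.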